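A: All that follows comes from B3LYP/def2-SVP energies on B3LYP-D3(BJ)/def2-SVP geometries, in the gas phase. Now the structures: the reactant is `[H]/N=[C:4](/[N:1]=[N:2]\[H])[C:7](C)=N`, the product `[H]/N=[C-:4]/[N+:1](=[N:2]\[H])[C:7](C)=N`.

B: What has to change?

A: C7 is the imine carbon that carries the methyl group. In the reactant it is attached to C4, and C4 is attached to N1 of the diazene unit. In the product C7 is attached to N1. C4-C7 breaks and C7-N1 forms, a shift of the whole group from one atom to its neighbour.

B: So C4, N1 and C7 are the only reacting atoms, and they make a ring of three at the saddle point. The product is drawn with a negative formal charge on C4 and a positive one on N1. How stretched is that triangle?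

A: The calculation gives C7-N1 at 1.78 Å and C4-C7 at 1.97 Å at the transition state. For reference, the old bond starts as C4-C7 measuring 1.51 Å at the reactant end of the path, and the new one ends as C7-N1 measuring 1.46 Å at the product end of the path.

B: How strongly is C7 held on either side?

A: By bond order, the Wiberg bond order (IAO basis) of C7-N1 at the transition state, 0.48, is larger than that of C4-C7, 0.34.

B: And counted as progress of each bond?

A: C7-N1 has come 51% of the way from its reactant to its product Wiberg bond order at the transition state. C4-C7 has come 66% of the way from its reactant to its product Wiberg bond order.

B: Is there any stop on the way?

A: At this level the path runs in one stage, and the transition state is central.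

B: Do the formal charges of the product already show on N1?

A: The charge analysis gives an IAO charge of -0.13 e on N1 at the reactant end of the path, and then an IAO charge of 0.03 e on N1 at the transition state.

B: And C4, which is drawn as the carbanion?

A: There the same analysis gives an IAO charge of 0.20 e on C4 at the reactant end of the path, then an IAO charge of 0.18 e on C4 at the transition state.

B: Then the energies. What does the climb cost, and where does the step end?

A: This level of theory gives a barrier of 66.9 kcal/mol in electronic energy above the minimum at the reactant end of the path at B3LYP/def2-SVP//B3LYP-D3(BJ)/def2-SVP in the gas phase, and for the whole step a reaction energy of 36.5 kcal/mol in electronic energy between the minima at the two ends of the path at B3LYP/def2-SVP//B3LYP-D3(BJ)/def2-SVP in the gas phase.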